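On seeing the structures, the forecaster pictured a hydroxyl oxygen swinging from one carbon to another inside a small ring of reacting atoms. What do the drawings themselves say? The reactant `C=[C:7]1OC(C)(O)[CH:5]([OH:6])[O:1]1` is a five-membered ring in which C7 carries an exocyclic methylene group and is bonded to two ring oxygens, one of them O1. C5 is bonded to O1 and bears the hydroxyl oxygen O6. In the product `C=[C:7](OC(C)(O)[CH:5]=[O:1])[OH:6]` the ring is open. C7-O6 forms, C7-O1 breaks, C5-O6 breaks, and C5-O1 rises to a double bond. The reacting atoms C5, O1, C7 and O6 make a ring of four atoms at the saddle point.

What did the forecaster make of this? The forecaster reasoned that a migration through a four-membered ring would be costly, since overlap should be poor and two carbon-oxygen single bonds would have to weaken at once. It reasoned that the methylene group would ease the acceptance of O6 at C7. The forecaster thought that the bonds at C5 would lengthen readily once O1 took on double-bond character. It expected a product somewhat below the reactant in energy, which should take a little off the barrier. From this the forecaster concluded that the barrier would be demanding but attainable. It expected C5-O6 to be stretched a good deal and C7-O6 to be fairly short, so that breaking and making should be roughly balanced and the transition state would be central.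

What has to be known to test this? The geometry comes ahead of the energies. The calculation gives lengths of 1.93 Å for C7-O6 and 2.10 Å for C7-O1 and 1.55 Å for C5-O6 at the transition state. Lengths alone leave open how much bonding remains, and for that a definition is needed: by bond order is meant the Wiberg bond order in the IAO basis, by charge the IAO charge, at B3LYP-D3(BJ)/def2-SVP on the data set's geometries. With it the calculation gives C7-O6 with a bond order of 0.39 at the transition state, C7-O1 with a bond order of 0.31 and C5-O6 with a bond order of 0.73. The fourth bond of the ring appears as C5-O1 with a bond order of 1.29. How far has each bond come? For the ring bond at C7: C7-O1 stands at 70% of its change in bond order. For the two bonds to O6: C7-O6 stands at 37% of its change in bond order, and C5-O6 stands at 31% of its change in bond order. As an overall figure, on average the three forming and breaking bonds stand at 46% of their change in bond order. How evenly the changes are shared is expressed by a synchronicity of 0.73 at the transition state.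

How high is the saddle point, and on what footing are the energies given? A convention is set down: what follows is electronic energy at B3LYP-D3/TZVP in the gas phase wherever nothing else is named, with each barrier counted from the reactant as the data set optimised it on its own. The energies are the RGD1 data set's own, at B3LYP-D3/TZVP; the set assigned the saddle point to this reaction with a trained classifier and reports no path followed from it at a DFT level; bond orders and charges are ours, at B3LYP-D3(BJ)/def2-SVP on the data set's geometries. The calculation gives a barrier of 70.7 kcal/mol in electronic energy at B3LYP-D3/TZVP in the gas phase (above the reactant as the data set optimised it on its own). And where does the product stand? The calculation gives a reaction energy in electronic energy at B3LYP-D3/TZVP in the gas phase (between the molecules of the two sides, each as the data set optimised it on its own) that comes to 2.8 kcal/mol. At this level the calculation does not bear out the forecaster's guess that the product would lie below the reactant. For the way back it gives a reverse barrier in electronic energy at B3LYP-D3/TZVP in the gas phase (above the product as the data set optimised it on its own) that comes to 67.9 kcal/mol.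

Now the verdicts, item by item. On the barrier: the blind forecast of 38.0 kcal/mol for the barrier in electronic energy at B3LYP-D3/TZVP in the gas phase (above the reactant as the data set optimised it on its own) lies 32.7 kcal/mol under the calculated value. On the forming bond: the blind forecast of 1.85 Å for C7-O6 at the transition state is 0.08 Å shorter than the calculated value and counts as a hit. On the breaking bond at C5: the forecast of 1.95 Å for C5-O6 is 0.40 Å longer than the calculated value. On the position of the saddle point: the blind forecast that the transition state would be central holds: this is a central transition state.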